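`[CH2:9]=[O+:8][O-:4].C[C:1]1=[CH:2]CCC1=O`

Two bonds have to be made in this step, C9-C1 and O4-C2, and the reaction as drawn is `[CH2:9]=[O+:8][O-:4].C[C:1]1=[CH:2]CCC1=O>>C[C@:1]12C(=O)CC[C@H:2]1[O:4][O:8][CH2:9]2`. As drawn, from left to right, this step is a 1,3-dipolar cycloaddition of a carbonyl oxide to an alkene. The dipole is `[CH2:9]=[O+:8][O-:4]`, a chain of three atoms. Its carbon end, C9, is a methylene end with two hydrogens and no other substituent, and it is double-bonded to the central atom, O8. O8 carries the formal positive charge and the terminal atom, O4, carries the formal negative charge. The alkene partner is `C[C:1]1=[CH:2]CCC1=O`, a five-membered ring ketone whose ring double bond joins C1 and C2. C1 bears a methyl group and is bonded directly to the carbonyl carbon of the ketone. C2 bears one hydrogen and is bonded to a methylene group of the ring. The two alkene carbons are thus unlike in what they carry. As drawn, the methylene end C9 bonds to the methyl-bearing C1, and the terminal oxygen O4 bonds to the hydrogen-bearing C2. C1-C2 drops to a single bond, and C9-O8 drops to a single bond. The bond between the two oxygen atoms stays in place, and the product carries no formal charges. That product is `C[C@@:1]12[CH2:9][O:8][O:4][C@@H:2]1CCC2=O`. It contains two five-membered rings that share one carbon-carbon bond: the original ketone ring, and a new ring of three carbon atoms and two adjacent oxygen atoms. In it, C1 has four carbon neighbours: the methyl group, C9, C2 and the carbonyl carbon. C2 has as neighbours its hydrogen, O4, C1 and the ring methylene group. The ketone group itself is untouched by the step. The transition state of this path is endo: the rest of the alkene's ring, the ring that contains C1 and C2, points to the side of the dipole's middle atom, O8. A bond's progress is the share made of its change in Wiberg bond order from end to end of the path; the energies, electronic, in the gas phase, at B3LYP-D3(BJ)/def2-SVP, count from the complex of the two partners. The barrier comes to 1.4 kcal/mol, the reaction energy to -53.0 kcal/mol. At the saddle point C9-C1 measures 2.46 Å (bond order 0.19) and O4-C2 measures 2.32 Å (bond order 0.21). There the two forming bonds have come 18% of their way on the mean; in its class, 105 steps computed alike, the median is 21% and eight of ten lie between 18% and 28%: this step lies at the lower edge of that span, within a point of its end. These steps split at their median reaction energy, -52.4 kcal/mol: the more downhill half has its saddle points at a median of 20%, the other half at 25%: in this class the bonds have come less far at the saddle points of the more downhill steps; this step is of the more downhill half. Its class beside two others computed alike, in the order of their median reaction energies; each gives that median and the median of how far the bonds have come at the saddle points: this step's class, 105 steps: -52.4 kcal/mol, 21%; a hetero-Diels-Alder reaction of a diene with a heterodienophile, 617 steps: -15.4 kcal/mol, 43%; a retro-Diels-Alder loss of an alkyne from a 7-oxanorbornadiene to a furan, 224 steps: +11.2 kcal/mol, 60%. Within 7 points of the median of this step's class: there lie eight of ten or more of its steps, and so much a next step of the class has to allow for; less far the more downhill that next step is.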